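`c1c[n:2][c:4]([N:8]=[N+:1]=[N-:9])cc1C1CC1`

Which bonds have to be made and broken among N2, N9, N1, N8 and C4 in `c1c[n:2][c:4]([N:8]=[N+:1]=[N-:9])cc1C1CC1>>c1c[n:2]2[n:9][n:1][n:8][c:4]2cc1C1CC1`? The step drawn here, read from left to right, is an azide-tetrazole ring closure.

One bond is made, N2-N9, and no bond breaks. C4-N8, a single bond as drawn in the reactant, gains double-bond character. N1-N9 remains in place as a link between those two nitrogens, in the reactant and in the product.

What is the reactant? `[N-:9]=[N+:1]=[N:8][c:4]1cc(C2CC2)cc[n:2]1` is a pyridine: a ring of six atoms, five carbons and the nitrogen N2. C4 is the ring carbon next to N2, and it carries the azide chain through N8. That chain is unbranched and runs N8, N1, N9. The central atom N1 bears a formal positive charge, and the terminal atom N9 bears a formal negative charge.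

Where do the two ends of the new bond come from? Both lie in this one molecule. N2 and N9 are linked through C4, N8 and N1, so joining them closes a ring of five atoms.

What else sits at the reacting atoms? N2 and C4 carry no hydrogen. The ring carbon beside C4 carries one hydrogen, and its neighbour carries a cyclopropyl group, a ring of three carbons, opposite N2. The remaining two ring carbons carry one hydrogen each.

What is new in the product? `c1c[n:2]2[n:9][n:1][n:8][c:4]2cc1C1CC1` has a five-membered ring of N2, N9, N1, N8 and C4, fused to the six-membered ring through N2 and C4. N2 now bears N9 as its third neighbour, and the product is drawn with no formal charges.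

Gas phase, electronic energies, barriers from the reactant at its lowest located minimum; the geometries come from B3LYP-D3(BJ)/def2-SVP.

Between B3LYP-D3(BJ)/def2-SVP and B3LYP-D3(BJ)/def2-TZVP this step's barrier moves by -0.1 kcal/mol: from 20.5 kcal/mol to 20.4 kcal/mol. Its class, 355 steps computed alike, has a median of -0.1 kcal/mol for that change, with eight of ten from -0.5 kcal/mol to +0.7 kcal/mol: this step lies inside that span. A small median move, -0.1 kcal/mol: on a next step of this class computed alike allow for 0.8 kcal/mol around the barrier at B3LYP-D3(BJ)/def2-SVP with the median added: so near the sum came to the barrier at B3LYP-D3(BJ)/def2-TZVP in eight of ten or more of these steps. For this step the sum is 20.4 kcal/mol and the barrier at B3LYP-D3(BJ)/def2-TZVP 20.4 kcal/mol: 0.0 kcal/mol apart, within the allowance.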